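Start with the groups on the atoms that react. In diazoacetone, `CC(=O)[CH:5]=[N+:8]=[N-:7]`, C5 carries one hydrogen and an acetyl group, and it is drawn with a double bond to N8. N8 stands in the middle of the two-nitrogen chain with a formal positive charge, and N7 stands at its end with a formal negative charge. The partner is an enol ether, `CCO[C:1](C)=[CH2:2]`. Its C1 carries an ethoxy group, bound through oxygen, and a methyl group. Its C2 is a bare methylene end with two hydrogens, and C1 and C2 are joined by a double bond.

The whole change is written as `CC(=O)[CH:5]=[N+:8]=[N-:7].CCO[C:1](C)=[CH2:2]>>CCO[C@@:1]1(C)[C@H:5](C(C)=O)[N:8]=[N:7][CH2:2]1`. Two new bonds form in this one step: C5-C1 closes between the carbon with the acetyl group and the carbon with the ethoxy group, and N7-C2 closes between the end nitrogen and the methylene carbon. C5-N8 drops to a single bond, and C1-C2 drops to a single bond. The two nitrogens stay joined to each other throughout, and the drawing shows a double bond between them in the product as well.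

The product, `CCO[C@@:1]1(C)[C@H:5](C(C)=O)[N:8]=[N:7][CH2:2]1`, is neutral and has a ring of five atoms. Going round it, one meets C1, C5, N8, N7 and C2, and then C1 again. The ethoxy and methyl groups both end up on C1, which now has four bonds to carbon or oxygen and no hydrogen. The acetyl group and the hydrogen stay on C5, which now sits between C1 and N8. C2 remains a methylene, now between C1 and N7. C1 and C5 each bear four different groups, and both are drawn with a defined configuration.

As drawn, this reaction is a 1,3-dipolar cycloaddition of a diazo compound to an alkene; a card of that class is counted over 55 such reactions that we have computed ourselves, each with a path that joins its two ends; all of them are computed here along the path that bonds the substituted carbon of the alkene to the carbon end of the dipole, pair a diazo compound with a 1,1-disubstituted alkene, and vary in the group on the diazo carbon and in the second group on the carbon that bears a methyl group. At ωB97M-V/def2-TZVP//B3LYP-D3(BJ)/def2-SVP in the gas phase, all energies are electronic; a barrier counts from the separated molecules. The card's barriers have a median of 18.8 kcal/mol; eight of ten lie between 13.5 kcal/mol and 24.3 kcal/mol. As an estimate for a member left out, the median of the others has a mean absolute error of 3.3 kcal/mol; for 47% of the members it lies within two kcal/mol. The card's estimate for this reaction, made without it, comes to 18.7 kcal/mol. The barrier from the calculation itself is 25.7 kcal/mol. This barrier lies over the upper end of the span in which eight of ten of the card's barriers lie. The estimate came out 7.0 kcal/mol too low, a miss larger than the card's mean error of 3.3 kcal/mol. At the saddle point, for C5-C1 eight of ten of the card's reactions have 2.23 Å to 2.31 Å, the card estimates 2.27 Å, and the calculation gives 2.35 Å; for N7-C2 eight of ten of the card's reactions have 2.04 Å to 2.27 Å, the card estimates 2.13 Å, and the calculation gives 2.07 Å. By how far its bonds have changed, this is an early transition state.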